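`CC(C)[C:1]#[N+:2][O-:5].CC[C:6](C)=[S:7]`

"When the group on C6 is swapped, what else changes along with the barrier?" Let us take that slowly, starting from the drawings.

Look at the ethyl member as drawn: `CC(C)[C:1]#[N+:2][O-:5].CC[C:6](C)=[S:7]>>CC[C@:6]1(C)[O:5][N:2]=[C:1](C(C)C)[S:7]1`. One molecule is `CC(C)[C:1]#[N+:2][O-:5]`, the same in every member. In it, C1 carries a branched three-carbon group and is joined to N2, and N2 is joined to O5. In the other molecule, S7 is double-bonded to C6, and C6 carries a methyl group and the group that varies. That group therefore sits directly on a reacting atom, one bond away from S7.

All four members share their bond changes. Two bonds form, C1-S7 and O5-C6. The reacting atoms form a ring of five atoms at the transition state: C1, N2, O5, C6 and S7. S7-C6 drops to a single bond, and C1-N2 drops from a triple to a double bond.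

Now compare the partners. The ethyl member and the methoxymethyl member, with `COC[C:6](C)=[S:7]`, have open chains, and a methylene carbon is bound to C6 in both. The methoxymethyl group has an oxygen on that methylene carbon. The other two partners bear rings. The cyclopropyl member, with `C[C:6](=[S:7])C1CC1`, has a three-membered carbon ring. The oxazol-2-yl member, with `C[C:6](=[S:7])c1ncco1`, has a five-membered ring holding one nitrogen and one oxygen. In each of these two, a ring carbon is the atom bound to C6. That gives us two groups as drawn, open chains and rings, with the same ring size at the transition state throughout.

Two questions are open: how high is each barrier, and what changes along with it?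

Start with the heights. Unless something else is named, barriers are counted from the separated molecules and given in electronic energy, in the gas phase, at ωB97M-V/def2-TZVP//B3LYP-D3(BJ)/def2-SVP. In the calculation, the barrier in electronic energy above the separated molecules at ωB97M-V/def2-TZVP//B3LYP-D3(BJ)/def2-SVP in the gas phase for the cyclopropyl member, 3.6 kcal/mol, is higher than that for the ethyl member, 1.8 kcal/mol. Beside that pair, the barrier in electronic energy above the separated molecules at ωB97M-V/def2-TZVP//B3LYP-D3(BJ)/def2-SVP in the gas phase for the methoxymethyl member, 2.1 kcal/mol, and that for the oxazol-2-yl member, 3.0 kcal/mol, are about the same. Across the series, the calculation has a range of 1.8 kcal/mol between the lowest and the highest value of the barrier in electronic energy above the separated molecules at ωB97M-V/def2-TZVP//B3LYP-D3(BJ)/def2-SVP in the gas phase in the series.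

Next, the transition state itself. How far have the new bonds come? By bond order is meant the Wiberg bond order in the IAO basis, by charge the IAO charge, at B3LYP-D3(BJ)/def2-SVP. The transition state is early in all four members. For the open chains, O5-C6 and C1-S7 are about equally far along at the transition state of the ethyl member, and at the transition state of the methoxymethyl member, C1-S7 and O5-C6 are about equally far along. Turning to the ring-bearing partners, at the transition state of the cyclopropyl member, C1-S7 and O5-C6 are about equally far along. The oxazol-2-yl ring comes with its own pair of values: C1-S7 has covered 31% of the way to its product bond order at the transition state of the oxazol-2-yl member, and O5-C6 has covered 19% of the way to its product bond order.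

What about the distance across the forming O5-C6 bond? The open chains have O5-C6 measuring 2.26 Å at the transition state of the ethyl member and O5-C6 measuring 2.28 Å at the transition state of the methoxymethyl member. The ring-bearing partners have O5-C6 measuring 2.30 Å at the transition state of the cyclopropyl member and O5-C6 measuring 2.43 Å at the transition state of the oxazol-2-yl member.

Then the charges on the two atoms of the partner's drawn double bond. On the sulfur, in rising order of the charge on S7 at the transition state: the ethyl member, -0.15 e, and the cyclopropyl member, -0.14 e, and the methoxymethyl member, -0.13 e, about the same; the oxazol-2-yl member, -0.02 e. The carbon at the other end of that bond bears the varied group, and in rising order of the charge on C6 at the transition state: the oxazol-2-yl member, -0.06 e; the methoxymethyl member, -0.02 e; the cyclopropyl member, 0.01 e, and the ethyl member, 0.01 e, about the same.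

Now the reaction energies. In rising order of the reaction energy in electronic energy between the separate, relaxed molecules of the two sides at ωB97M-V/def2-TZVP//B3LYP-D3(BJ)/def2-SVP in the gas phase: the methoxymethyl member, -49.2 kcal/mol, and the ethyl member, -48.8 kcal/mol, about the same; the cyclopropyl member, -45.1 kcal/mol, and the oxazol-2-yl member, -44.4 kcal/mol, about the same. Does the reaction energy go along with the barrier here?

Among the four members, in every pair that differs in both, the lower barrier in electronic energy above the separated molecules at ωB97M-V/def2-TZVP//B3LYP-D3(BJ)/def2-SVP in the gas phase goes with the lower reaction energy between the separate, relaxed molecules of the two sides.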